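At the reactant end of the path, with every bond as drawn, the molecule is `[C-]#[N+]c1cccc([N+](=O)[O-])c1`, and the reaction to trace is `O=[N+]([O-])c1ccc[c:3]([N+:2]#[C-:5])c1>>O=[N+]([O-])c1ccc[c:3]([C:5]#[N:2])c1`. As drawn, from left to right, this step is a rearrangement of an isocyanide to a nitrile.

Start with the reactant itself. It is a benzene ring carrying two groups, an isocyano group and a nitro group. The isocyano group is attached to the ring carbon C3 through its nitrogen, N2, and its outer end is the carbon C5. As drawn, N2 bears a formal plus charge, C5 bears a formal minus charge, and a triple bond joins the two. C5 carries no hydrogen and no other substituent.

The nitro group stands on the ring two positions along from C3, with one ring carbon between them, the meta relation. It bears formal charges of its own, a plus on its nitrogen and a minus on one oxygen, and these appear on both sides of the arrow. Each of the two ring carbons next to C3 bears a hydrogen, so no substituent stands directly beside the reacting atoms.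

Now the change itself: one bond forms and one breaks. C3-C5 forms, a new bond from the ring carbon to the outer carbon of the group. C3-N2 breaks, and that is the bond that held the group to the ring. N2 and C5 stay joined to each other, with a triple bond drawn between them in both structures. The ring, the nitro group and the ring hydrogens keep all their connections.

Read across the arrow, the two ends of the group have traded places on the ring. In the product, C5 is the ring-bound carbon of a cyano group and N2 is its terminal nitrogen, and neither atom carries a formal charge. The two groups keep their meta relation. Both structures hold the same atoms, so nothing enters and nothing leaves: one molecule goes in and one comes out. What a chemist wants from the path is what this swap costs and how far the two bonds have come at the top of the climb.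

Energies are electronic, at B3LYP-D3(BJ)/def2-SVP in the gas phase, counted from the minimum at the reactant end of the path; how far a bond has come means the share made of its change in Wiberg bond order between the path's two ends. The barrier comes to 42.4 kcal/mol, the reaction energy to -19.0 kcal/mol. At the saddle point C3-C5 measures 1.64 Å (bond order 0.68) and C3-N2 measures 1.77 Å (bond order 0.46). The 195 steps of its class, computed alike, have a median of 61% for how far the two forming and breaking bonds have come at the saddle point, and eight of ten lie between 53% and 62%; here it is 60% on the mean: this step lies inside that span. Three classes computed alike, in the order of their median reaction energies, each with that median and with the median of how far the bonds have come at its saddle points: 145 steps of the kind a 1,3-dipolar cycloaddition of an azide to an alkyne: -66.6 kcal/mol, 22%; this step's own class, 195 steps: -19.3 kcal/mol, 61%; 509 steps of the kind a Cope rearrangement: -2.0 kcal/mol, 49%. Eight of ten or more of the steps of this step's class keep within 8 points of its median; allow for as much on a next step of the class.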